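`COB(OC)[C@@H:9]1[O:5][O:7][O:1][C@H:2]1C`

Look at the two ring carbons of this molecule. C9 carries one hydrogen and a boron atom, and that boron bears two methoxy groups. C2 carries one hydrogen and a methyl group. Written out with its labels, the reaction is `COB(OC)[C@@H:9]1[O:5][O:7][O:1][C@H:2]1C>>C[CH:2]=[O:1].COB(OC)/[CH:9]=[O+:5]\[O-:7]`. As drawn, from left to right, this step is a cycloreversion of a primary ozonide to a carbonyl oxide and a carbonyl compound.

What does the reactant look like? It is a five-membered ring of two carbons and three oxygens. Read round it from C9 and you meet O5, O7, O1 and then C2, which closes the ring back onto C9. So the three oxygens form an unbroken chain, and the two carbons are direct neighbours. Both ring carbons are drawn as stereocentres, and the reactant has no formal charges.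

Which bonds break? Two do: C9-C2, the one carbon-carbon bond of the ring, and O7-O1, one of the two oxygen-oxygen bonds of the chain. Both are ring bonds, so the ring opens and the molecule comes apart in two pieces. One piece holds C2, O1 and the methyl group. The other holds C9, O5, O7 and the boron with its methoxy groups.

What happens to the ring bonds that remain? C9-O5 rises to a double bond, and O1-C2 rises to a double bond. Each of these double bonds lies between atoms already joined in the ring, and no new pair of atoms is linked.

What does each reacting atom now bear? C2 has its methyl group, its hydrogen and a double bond to O1, which is now a terminal oxygen. C9 has its boron, its hydrogen and a double bond to O5. O5 carries a formal positive charge, and O7, bonded to it, carries a formal negative charge.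

B3LYP-D3(BJ)/def2-SVP for energies, geometries and harmonic frequencies alike, an ideal gas at 298.15 K and 1 atm; in this class one molecule passes through the saddle point, and barriers count from the reactant at its lowest located minimum. From electronic to Gibbs free energy a barrier adds three changes: zero-point energy, thermal enthalpy, and entropy times minus the temperature. The barrier goes from 15.2 kcal/mol in electronic energy to 12.9 kcal/mol in free energy: by -2.3 kcal/mol. By itself the entropy term is -0.4 kcal/mol: on one molecule's way to the saddle point, translation and nearly all rotation stay as they were. Four in five of 32 counted reactions of the class show a correction from -2.5 kcal/mol to -1.6 kcal/mol, median -2.1 kcal/mol; here it lies inside that range. Among these reactions a correction of -2.1 kcal/mol brought the electronic barrier to the one in free energy, within a margin of 0.5 kcal/mol, in at least four cases in five. Here: 15.2 kcal/mol less 2.1 kcal/mol leaves 13.1 kcal/mol, against 12.9 kcal/mol computed: 0.2 kcal/mol apart, inside the margin.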